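In `C[O:2][C:5](O)(O)[CH2:1][C:7]#N>>O[C:5](O)=[CH2:1].C[O:2][C:7]#N`, the reacting carbon C5 bears the methoxy oxygen O2 and two hydroxyl groups, and its neighbour C1 is a methylene carbon that carries the cyano carbon C7. The steps of one class all share one pattern of changing bonds between the same elements; in this step a carbon-oxygen bond forms, a carbon-carbon bond breaks, a carbon-oxygen bond breaks and a carbon-carbon single bond becomes a double bond; the members are steps that start from one molecule, taken from two public data sets and computed anew. Membership goes by the changing bonds and by which of them share an atom, not by what else the molecule bears; the largest member has 10 non-hydrogen atoms. The reactant is one open-chain molecule, and C5, with its three oxygen atoms, is joined to the rest of the chain through C1 alone. O2 carries a methyl group besides its bond to C5, and C7 is triply bonded to the cyano nitrogen. The step gives two molecules. The methoxy oxygen O2 passes from C5 to C7: the C5-O2 bond breaks and the new bond O2-C7 forms. The C1-C7 bond breaks as well, parting the cyano carbon from the methylene carbon. At the saddle point the reacting atoms form a ring of four atoms: O2, C5, C1 and C7. C5-C1 rises to a double bond. In one product C5 now bears two hydroxyl groups and that double bond to C1, a methylene end. In the other, methyl cyanate, C7 now bears O2 in place of C1. The geometries come from B3LYP-D3(BJ)/def2-SVP; the barriers, electronic energies in the gas phase, count from the minimum at the reactant end of the path. The barrier of this step: 65.3 kcal/mol at B3LYP-D3(BJ)/def2-SVP; 71.7 kcal/mol at ωB97M-V/def2-TZVP; the move, +6.4 kcal/mol. Eight of ten of the 343 steps of its class computed alike show a move between +0.9 kcal/mol and +6.6 kcal/mol, with a median of +3.6 kcal/mol: this step lies inside that span. Add the class's median to a barrier at B3LYP-D3(BJ)/def2-SVP: in eight of ten or more of these steps the sum lay within 3.0 kcal/mol of the barrier at ωB97M-V/def2-TZVP; on a next step of the class allow for as much. With nothing added this step's barrier at B3LYP-D3(BJ)/def2-SVP lies 6.4 kcal/mol from the one at ωB97M-V/def2-TZVP; the class's median brings it to 68.9 kcal/mol, which is 2.8 kcal/mol off: within the allowance. The 343 steps counted include this step.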